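Which bonds have to be made and broken in `Fc1ccccc1[C:6]1=[CH:1][CH:4]=[CH:7][CH2:5][S:8]1>>Fc1ccccc1[C:6](/[CH:1]=[CH:4]\[CH:7]=[CH2:5])=[S:8]`, and what does each reacting atom bear? S8-C5 breaks, while S8-C6, C4-C1 and C5-C7 each rise to a double bond, and C1-C6 and C7-C4 each drop to a single bond. The step drawn here, read from left to right, is a six-electron ring opening of a 2H-thiopyran, in which the bond from sulfur to the saturated ring carbon breaks, to an open-chain thiocarbonyl compound with a cis middle double bond. The reactant is a six-membered ring of one sulfur and five carbons. S8 is bonded to C5 and C6. C5 is a methylene carbon bearing two hydrogens and joined to C7. C6 carries the ortho-fluorophenyl group and stands in a double bond to C1, and the other ring double bond lies between C4 and C7. C1, C4 and C7 each bear one hydrogen. The product is an open chain in which S8 bears C6 alone as a thiocarbonyl sulfur and C5 is a methylene end. Counted from the reactant at its lowest located minimum: electronic energies, gas phase, geometries from B3LYP-D3(BJ)/def2-SVP throughout. 26.6 kcal/mol at B3LYP-D3(BJ)/def2-SVP, 33.5 kcal/mol at ωB97M-V/def2-TZVP: this step's barrier moves by +6.9 kcal/mol between the two. The median move among 290 steps of its class computed alike is +8.0 kcal/mol; eight of ten are found in the span from +7.2 kcal/mol to +8.5 kcal/mol: this step lies under the lower end of that span. Take what B3LYP-D3(BJ)/def2-SVP gives for the barrier of a next step computed alike, add the class's median, and the result estimates the ωB97M-V/def2-TZVP barrier within an allowance of 0.8 kcal/mol: in the class itself that held for eight of ten or more of the steps. If nothing is added, this step's barrier at B3LYP-D3(BJ)/def2-SVP is 6.9 kcal/mol off the one at ωB97M-V/def2-TZVP; the sum with the median is 34.6 kcal/mol, 1.1 kcal/mol the distance left: outside the allowance. This step is itself among the 290 steps counted.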